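The step `Clc1cccc([N:6]=[N+:7]=[N-:2])c1.FC(F)C[C:3]#[CH:8]>>FC(F)C[c:3]1[n:6](-c2cccc(Cl)c2)[n:7][n:2][cH:8]1` has two bonds to make, N6-C3 and N2-C8, and no bond is drawn as breaking. C3-C8 is drawn triple on the left and as a ring bond on the right. The azide atoms N6, N7 and N2 and the alkyne atoms C3 and C8 all end up in the product ring, which holds those five atoms. N6 carries the chlorophenyl group, C3 carries the chain with the two fluorines, and C8 bears a hydrogen, so the new bond N6-C3 joins the two atoms that carry substituents. As drawn, from left to right, this step is a 1,3-dipolar cycloaddition of an azide to an alkyne.

The saddle point of this step was optimised at B3LYP-D3(BJ)/def2-SVP in the gas phase, as were the minima on both sides, and at that saddle point the reacting atoms form a ring of five atoms. Every other level in this discussion is a single point on those structures. How high is the barrier at each level? How far apart do the levels put it, and what happens to the reaction energy?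

The setting, unless another is named: electronic energy, B3LYP-D3(BJ)/def2-SVP, the gas phase, with a barrier measured from the separated molecules. The geometry's own level assigns this step a 13.7 kcal/mol barrier at B3LYP-D3(BJ)/def2-SVP in the gas phase, in electronic energy, above the separated molecules. Keeping the basis set of the geometry, the next single point returns a 20.0 kcal/mol barrier at B3LYP/def2-SVP//B3LYP-D3(BJ)/def2-SVP in the gas phase, in electronic energy, above the separated molecules. Two other functionals then come with basis sets of their own. The first of these levels yields a 19.7 kcal/mol barrier at ωB97M-V/def2-TZVP//B3LYP-D3(BJ)/def2-SVP in the gas phase, in electronic energy, above the separated molecules. The second arrives at a 19.0 kcal/mol barrier at ωB97X-D/6-311+G(d,p)//B3LYP-D3(BJ)/def2-SVP in the gas phase, in electronic energy, above the separated molecules.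

Now the two ends of the path, the separated reactants and the product. The geometry's own level assigns a reaction energy of -71.3 kcal/mol at B3LYP-D3(BJ)/def2-SVP in the gas phase, in electronic energy, between the separate, relaxed molecules of the two sides. The single point with the same basis set comes to a reaction energy of -63.9 kcal/mol at B3LYP/def2-SVP//B3LYP-D3(BJ)/def2-SVP in the gas phase, in electronic energy, between the separate, relaxed molecules of the two sides. The next level in the sequence returns a reaction energy of -70.7 kcal/mol at ωB97M-V/def2-TZVP//B3LYP-D3(BJ)/def2-SVP in the gas phase, in electronic energy, between the separate, relaxed molecules of the two sides. The remaining level arrives at a reaction energy of -72.2 kcal/mol at ωB97X-D/6-311+G(d,p)//B3LYP-D3(BJ)/def2-SVP in the gas phase, in electronic energy, between the separate, relaxed molecules of the two sides.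

What remains is the size of each shift in the barrier, taken in the same sequence and counted against the geometry's own level. The pair that shares a basis set comes in with the dispersion term: at B3LYP-D3(BJ)/def2-SVP, in electronic energy, the D3(BJ) dispersion term lowers the barrier, counted from the separated molecules, by 6.3 kcal/mol. For the next level in the sequence, with B3LYP-D3(BJ)/def2-SVP as the reference, ωB97M-V/def2-TZVP//B3LYP-D3(BJ)/def2-SVP gives a barrier, counted from the separated molecules, that is 6.0 kcal/mol higher, in electronic energy in the gas phase. For the remaining level, with B3LYP-D3(BJ)/def2-SVP as the reference, ωB97X-D/6-311+G(d,p)//B3LYP-D3(BJ)/def2-SVP gives a barrier, counted from the separated molecules, that is 5.3 kcal/mol higher, in electronic energy in the gas phase.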